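`C[O:9][CH:8]1ON[C:3](=O)[O:1]1`

A five-membered ring carries the groups of this reaction: a methoxy group and a hydrogen on C8, a carbonyl oxygen on C3. The reaction as drawn is `C[O:9][CH:8]1ON[C:3](=O)[O:1]1>>C[O:9][C:3](=O)NO[CH:8]=[O:1]`. Sorted by what happens to the bonds, this step stands with steps that start from one molecule, from two public data sets, recomputed at one level, in which likewise a carbon-oxygen bond forms, two carbon-oxygen bonds break and a carbon-oxygen single bond becomes a double bond. Of a structure only the changing bonds, and which of them have an atom in common, decide on membership; 10 non-hydrogen atoms is the largest member's size.

What links C8 and C3 in the reactant? On one side O1 bridges them, bonded to each carbon. On the other side runs an oxygen bonded to a nitrogen that bears one hydrogen, with that oxygen on C8 and that nitrogen on C3. C8 thus carries three oxygens in all: O1, the ring oxygen on the nitrogen, and O9, which also bears the methyl group.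

Does any atom carry a charge? Both sides are drawn neutral, and each is a single molecule.

Which bonds change? Four atoms take part: C3, O1, C8 and O9. C8-O9 breaks, and C3-O1 breaks in the same step. C3-O9 forms, a new bond from the methoxy oxygen to the carbonyl carbon. C8-O1 rises to a double bond. At the saddle point C3, O1, C8 and O9 form a ring of four atoms.

What is new in the product? It is an open chain. C3 now bears the methoxy group beside its carbonyl oxygen and the nitrogen, and C8 with O1 has become a formyl group on the oxygen attached to that nitrogen.

One level throughout, B3LYP-D3(BJ)/def2-SVP, geometries and harmonic frequencies included; 298.15 K, an ideal gas at 1 atm; in this class one molecule passes through the saddle point; each barrier is taken from the minimum at the reactant end of the path. Zero-point energy, thermal enthalpy and entropy all change on the way up; the first two changes, and minus the temperature times the third, make the electronic barrier a free energy of activation. This step's barrier goes from 55.7 kcal/mol in electronic energy to 53.8 kcal/mol in free energy: by -1.9 kcal/mol. 110 of this class's steps give a median correction of -2.1 kcal/mol; their middle four fifths span -3.4 kcal/mol to -0.9 kcal/mol; the step told here lies inside that range. With 2.1 kcal/mol taken off, the electronic barrier met the barrier in free energy within 1.3 kcal/mol in at least four of five counted steps; the same serves for a further step of the class. Here: 55.7 kcal/mol less 2.1 kcal/mol leaves 53.6 kcal/mol, against 53.8 kcal/mol computed: 0.2 kcal/mol apart, inside the margin.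

How often such an estimate holds was counted on some computed cases of the class; for further cases it may hold less often.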